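In `[BH3-:8][NH3+:3].C1CC1[CH:5]=[O:2]>>[BH2:8][NH2:3].C1CC1[CH2:5][OH:2]`, the bonds to be made are H3-O2 and H8-C5, and the bonds to be broken are H3-N3 and B8-H8. The step drawn here, read from left to right, is a transfer of two hydrogens from an amine borane to a carbonyl group. The amine borane is ammonia borane, in which B8 carries three hydrogens and a formal negative charge, and N3 carries three hydrogens and a formal positive charge. The carbonyl partner is cyclopropanecarbaldehyde: C5 bears one hydrogen, a double bond to O2 and a three-membered carbon ring. The product that holds boron and nitrogen is aminoborane, drawn with no formal charges and with two hydrogens on B8 and two on N3. In the other product, cyclopropylmethanol, C5-O2 drops to a single bond, C5 carries two hydrogens and O2 carries one. Every barrier here is an electronic energy at B3LYP-D3(BJ)/def2-SVP; barriers are heights above the separated molecules; every structure stays as optimised in the gas phase; a solvent model changes the energy alone. From the gas phase to a conductor-like polarizable continuum model of toluene this step's barrier goes from 2.3 kcal/mol to 7.3 kcal/mol, and the shift is +5.0 kcal/mol. Across the 62 steps counted in this class, the median shift of the barrier is +5.3 kcal/mol; eight of ten lie between +4.6 kcal/mol and +5.9 kcal/mol; this step is one of the counted; it lies within that span. If a further step of this class is in question, the barrier in the gas phase plus 5.3 kcal/mol serves as the estimate of the one in the conductor-like model of toluene; that estimate has a margin of 0.7 kcal/mol, the span's greatest distance from the median; the margin takes up the spread of the shift: how near a continuum model comes to a real solvent is another matter. For the step at hand, 2.3 kcal/mol plus 5.3 kcal/mol gives 7.6 kcal/mol, beside 7.3 kcal/mol computed in the conductor-like model of toluene; the gap, 0.3 kcal/mol, lies inside the margin; without the 5.3 kcal/mol of the rule the gap is 5.0 kcal/mol.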